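`C[C@H:5]1[CH:9]=[C:1](C(F)F)[CH2:4][S:2]1(=O)=O`

Two bonds have to break, C5-S2 and C4-S2, and no bond has to form between atoms that stand apart in the reactant. The reactant `C[C@H:5]1[CH:9]=[C:1](C(F)F)[CH2:4][S:2]1(=O)=O` is a ring of five atoms, four carbons and one sulfur. Going round the ring from the sulfur atom S2, the sequence runs through C5, C9, C1 and C4 and returns to S2. The labelled reaction is `C[C@H:5]1[CH:9]=[C:1](C(F)F)[CH2:4][S:2]1(=O)=O>>C/[CH:5]=[CH:9]/[C:1](C(F)F)=[CH2:4].O=[S:2]=O`. S2 carries two oxygen atoms, and these remain on it: the sulfur atom departs with both of them as sulfur dioxide, `O=[S:2]=O`. C5 is a saturated ring carbon bonded to S2 and C9, and it bears a methyl group and one hydrogen; as drawn, it is a stereogenic centre. C4 is a methylene carbon between S2 and C1. C9 and C1 are the two carbons of the ring double bond. C9 bears one hydrogen, and C1 bears the difluoromethyl group. Within the four-carbon chain that remains, C5-C9 rises to a double bond, C1-C4 rises to a double bond, and C9-C1 drops to a single bond. No hydrogen and no substituent changes its carbon. The organic product is the open-chain diene `[CH2:4]=[C:1](/[CH:9]=[CH:5]/C)C(F)F`. The methyl group remains on C5, which is now a double-bond carbon with one hydrogen and is a stereogenic centre in the reactant alone. C4 becomes the methylene end of the diene. C9 and C1 are the two inner carbons, with the difluoromethyl group on C1, adjacent to the methylene end. As drawn, the double bond at C5 and C9 has the (E) form, with the methyl group and C1 trans across it.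

This reaction's class has a card, which rests on 36 reactions of our own computing; each is, as drawn, a cheletropic loss of sulfur dioxide from a 3-sulfolene to a diene, and has a path that joins its two ends; all of them are computed here along the path that forms the new stereogenic double bond in the (E) form, start from a 3-sulfolene with groups at position 2 or 5 and at position 3 or 4, and vary in the group on a double-bond carbon of 3-sulfolene, with a fixed methyl group on the saturated ring carbon on the far side of the double bond. A barrier counts from the minimum at the reactant end of the path; all energies are electronic, at ωB97M-V/def2-TZVP//B3LYP-D3(BJ)/def2-SVP in the gas phase. Eight of ten barriers of the card lie between 31.3 kcal/mol and 33.3 kcal/mol; the median is 32.4 kcal/mol. The card's test on itself: each member is left out in turn and given the median of the others; the mean absolute error is 0.7 kcal/mol, and 97% of the estimates lie within two kcal/mol. For this reaction the estimate, the median of the other members, is 32.4 kcal/mol. Calculated, the barrier is 32.5 kcal/mol. Against the card's middle eight tenths this barrier lies inside the span. The estimate came out 0.1 kcal/mol too low, a miss smaller than the card's mean error of 0.7 kcal/mol. At the saddle point, C5-S2 measures 2.42 Å to 2.48 Å in eight of ten of the card's reactions, 2.46 Å by the card's estimate and 2.45 Å in the calculation; C4-S2 measures 2.10 Å to 2.20 Å in eight of ten of the card's reactions, 2.14 Å by the card's estimate and 2.18 Å in the calculation. The saddle point is central, judged by how far the bond changes have come.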